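`CC(=O)N[c:2]1[cH:8]cc[c:3]([O:9][CH2:6][CH:1]=[CH2:11])[cH:5]1`

C5-C11 has to be made and O9-C6 has to be broken in this step: `CC(=O)N[c:2]1[cH:8]cc[c:3]([O:9][CH2:6][CH:1]=[CH2:11])[cH:5]1>>CC(=O)N[C:2]1=[CH:8]C=C[C:3](=[O:9])[C@H:5]1[CH2:11][CH:1]=[CH2:6]`. O9 stands on the ring carbon C3 and carries the allyl group through C6, and C5 is the ring carbon between C3 and C2, the carbon that bears the acetamide nitrogen. Read off the two sides, C3-O9 rises to a double bond, C6-C1 rises to a double bond and C1-C11 drops to a single bond. As drawn, from left to right, this step is a Claisen-type [3,3]-sigmatropic rearrangement of an allyl vinyl or allyl aryl ether, sulfide or amine.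

What has to be known next is the height of the pass. But which height? A saddle point has one structure and several barriers, so each number needs its kind of energy and its level named. Unless the sentence names something else, read every energy as electronic energy at ωB97M-V/def2-TZVP on geometries from B3LYP-D3(BJ)/def2-SVP in the gas phase and every barrier as measured from the minimum at the reactant end of the path.

The bare electronic energy comes at the start: the calculation gives a barrier of 38.0 kcal/mol in electronic energy above the minimum at the reactant end of the path at ωB97M-V/def2-TZVP//B3LYP-D3(BJ)/def2-SVP in the gas phase. What of the zero-point motion? The step carries a barrier of 36.7 kcal/mol in electronic energy with zero-point energy above the minimum at the reactant end of the path at ωB97M-V/def2-TZVP//B3LYP-D3(BJ)/def2-SVP in the gas phase. Enthalpy is the next kind, and here the step has a barrier of 36.2 kcal/mol in enthalpy above the minimum at the reactant end of the path at ωB97M-V/def2-TZVP//B3LYP-D3(BJ)/def2-SVP in the gas phase.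

The free energy of activation is the free energy of the saddle point minus that of the starting minimum. With every mode harmonic, the climb stands at a barrier of 38.7 kcal/mol in free energy (harmonic, 1 atm) above the minimum at the reactant end of the path at ωB97M-V/def2-TZVP//B3LYP-D3(BJ)/def2-SVP in the gas phase. How much hangs on the low modes? Their treatment after Grimme yields a barrier of 37.7 kcal/mol in free energy (low modes after Grimme, 1 atm) above the minimum at the reactant end of the path at ωB97M-V/def2-TZVP//B3LYP-D3(BJ)/def2-SVP in the gas phase. And the standard state? The harmonic treatment there yields a barrier of 38.7 kcal/mol in free energy (harmonic, 1 M) above the minimum at the reactant end of the path at ωB97M-V/def2-TZVP//B3LYP-D3(BJ)/def2-SVP in the gas phase. Grimme's treatment there yields a barrier of 37.7 kcal/mol in free energy (low modes after Grimme, 1 M) above the minimum at the reactant end of the path at ωB97M-V/def2-TZVP//B3LYP-D3(BJ)/def2-SVP in the gas phase.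

The same steps can be taken at the level of the geometries. Going from electronic energy to electronic energy with zero-point energy at B3LYP-D3(BJ)/def2-SVP in the gas phase lowers the barrier, counted from the minimum at the reactant end of the path, by 1.3 kcal/mol, and going from electronic energy to enthalpy at B3LYP-D3(BJ)/def2-SVP in the gas phase lowers the barrier, counted from the minimum at the reactant end of the path, by 1.8 kcal/mol. Going from electronic energy to free energy (harmonic, 1 atm) at B3LYP-D3(BJ)/def2-SVP in the gas phase moves the barrier, counted from the minimum at the reactant end of the path, by 0.7 kcal/mol: the two values count as about the same. Going from electronic energy to free energy (low modes after Grimme, 1 atm) at B3LYP-D3(BJ)/def2-SVP in the gas phase moves the barrier, counted from the minimum at the reactant end of the path, by 0.3 kcal/mol: the two values count as about the same.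

Does the electronic barrier depend on the method, with the structures held fixed? One set of structures, the saddle point and the minima on both sides as optimised at B3LYP-D3(BJ)/def2-SVP, gives a barrier in electronic energy above the minimum at the reactant end of the path in the gas phase of 31.9 kcal/mol at B3LYP-D3(BJ)/def2-SVP, 30.2 kcal/mol at B3LYP-D3(BJ)/def2-TZVP, 39.0 kcal/mol at M06-2X/6-31G(d), 38.3 kcal/mol at ωB97X-D/def2-TZVP and 38.0 kcal/mol at ωB97M-V/def2-TZVP. How far does each stand from the level of the geometries? Take the same functional on the second basis set: set against B3LYP-D3(BJ)/def2-SVP, B3LYP-D3(BJ)/def2-TZVP//B3LYP-D3(BJ)/def2-SVP lowers the barrier, counted from the minimum at the reactant end of the path, by 1.7 kcal/mol; both barriers are in electronic energy in the gas phase. Another functional and basis set come next: set against B3LYP-D3(BJ)/def2-SVP, M06-2X/6-31G(d)//B3LYP-D3(BJ)/def2-SVP raises the barrier, counted from the minimum at the reactant end of the path, by 7.1 kcal/mol; both barriers are in electronic energy in the gas phase. Then the last comparison: set against B3LYP-D3(BJ)/def2-SVP, ωB97X-D/def2-TZVP//B3LYP-D3(BJ)/def2-SVP raises the barrier, counted from the minimum at the reactant end of the path, by 6.4 kcal/mol; both barriers are in electronic energy in the gas phase.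

Where does the step lead? The step has a 9.0 kcal/mol reaction energy in electronic energy between the minima at the two ends of the path at B3LYP-D3(BJ)/def2-SVP in the gas phase. It also has an 8.4 kcal/mol reaction energy in electronic energy between the minima at the two ends of the path at ωB97M-V/def2-TZVP//B3LYP-D3(BJ)/def2-SVP in the gas phase.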